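The bonds to be made and broken are named by the labels of the reaction `C[CH2:5][N:8]1[CH2:9][C@H:7]1CO>>C[CH2:5][CH2:9]/[N:8]=[CH:7]/CO`. The steps classed with this one are steps that start from one molecule, taken from two public data sets and computed anew; they share one pattern of bonds with it: a carbon-carbon bond forms, a carbon-carbon bond breaks, a carbon-nitrogen bond breaks and a carbon-nitrogen single bond becomes a double bond. In the steps of one class the same bonds change and the same ones share an atom; the members have at most 10 non-hydrogen atoms. The reactant is an aziridine, a three-membered ring of N8, C9 and C7. N8 is a tertiary amine nitrogen: besides its two ring bonds it carries an ethyl group through C5, the methylene carbon of that group, whose other neighbour is a methyl carbon. C9 is the unsubstituted ring methylene, with two hydrogens. C7 is the ring's one stereocentre and carries one hydrogen and a hydroxymethyl group. One new bond appears, C5-C9, and it joins the methylene carbon of the ethyl group to the ring methylene. Two bonds break: C9-C7, the bond between the two ring carbons, and C5-N8, the bond from the nitrogen to its ethyl group. N8-C7 rises to a double bond. At the saddle point the reacting atoms C5, C9, C7 and N8 form a ring of four atoms. The product is an open-chain imine: N8 now bears a propyl group, bound through C9, and C7 bears one hydrogen and the hydroxymethyl group at the carbon end of the double bond, drawn trans to the propyl group. On geometries from B3LYP-D3(BJ)/def2-SVP throughout: electronic energies in the gas phase, with barriers from the minimum at the reactant end of the path. This step's barrier is 93.3 kcal/mol at B3LYP-D3(BJ)/def2-SVP and 89.7 kcal/mol at ωB97M-V/def2-TZVP: it moves by -3.6 kcal/mol. Among the 162 steps of its class computed alike the median move is +2.0 kcal/mol; between -2.4 kcal/mol and +4.5 kcal/mol lie eight of ten: this step lies under the lower end of that span. The class moves by +2.0 kcal/mol in the median, by less than its allowance; on a single step the median may help or not; the barrier at ωB97M-V/def2-TZVP of a next step computed alike is estimated by its barrier at B3LYP-D3(BJ)/def2-SVP with the class's median added, give or take 4.4 kcal/mol: eight of ten or more of the counted steps lay inside. On this step itself the barrier at B3LYP-D3(BJ)/def2-SVP lies 3.6 kcal/mol from the one at ωB97M-V/def2-TZVP; the median added brings it to 95.3 kcal/mol, 5.6 kcal/mol away: outside the allowance; here the barrier at B3LYP-D3(BJ)/def2-SVP taken as it is lies nearer than the sum. This step is one of the 162 steps counted.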